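In `C[C@@H](C1CCC1)[CH:6]=[O+:9][BH-:5](C)C>>C[C@@H](C1CCC1)[CH2:6][O:9][B:5](C)C`, two methyl groups and the hydrogen H5 sit on B5, while C6 bears one hydrogen and a stereocentre carbon that carries a methyl group, a cyclobutyl group and a hydrogen of its own. As drawn, from left to right, this step is a hydride shift from boron to carbon in the Lewis adduct of a borane and a carbonyl compound. In the adduct on the left, O9 links the two reacting ends: it is double-bonded to C6 and single-bonded to B5. The formal positive charge stands on O9 and the formal negative charge on B5, which has four bonds, to two methyl carbons, O9 and H5. C6 has three neighbours: O9, its hydrogen and the stereocentre carbon. H5 passes from B5 to C6. The B5-H5 bond breaks and the H5-C6 bond forms, and C6-O9 drops to a single bond. The product on the right, `C[B:5](C)[O:9][CH2:6][C@@H](C)C1CCC1`, carries no formal charges. Its B5 has three bonds, to two methyl carbons and O9, and its O9 has two, to B5 and C6. C6 has become a methylene carbon bearing the former H5 and the original hydrogen, between O9 and the stereocentre carbon. Every structure stays as optimised in the gas phase; a solvent model changes the energy alone; each barrier stands above the reactant at its lowest located minimum; barriers are told in electronic energy, at B3LYP-D3(BJ)/def2-SVP. This step has a barrier of 14.8 kcal/mol in a conductor-like polarizable continuum model of acetonitrile and one of 15.6 kcal/mol in the SMD (solvation model based on density) continuum model of acetonitrile: the change of model shifts the barrier by +0.8 kcal/mol. Looking at all 257 counted steps of this class, the shifts centre on a median of +0.6 kcal/mol, with eight of ten inside +0.3 kcal/mol to +0.8 kcal/mol; this step is one of the counted; it lies at the upper edge of that span. If a further step of this class is in question, to get the barrier in the SMD model of acetonitrile, add 0.6 kcal/mol to the one in the conductor-like model of acetonitrile, plus or minus 0.3 kcal/mol (so far does the span reach from its median); the margin is as wide as the shift scatters in the class and says nothing of a model's accuracy. This step's barrier by the rule is 14.8 kcal/mol plus 0.6 kcal/mol, which is 15.4 kcal/mol, beside 15.6 kcal/mol computed in the SMD model of acetonitrile, a distance of 0.2 kcal/mol, inside the margin; with nothing added the gap would be 0.8 kcal/mol.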